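`CC1(C)C(=O)[NH:7][CH2:8]1`

Nothing about this step is taken on trust; each claim waits for its number. The atoms at work form a ring of three: C8, H8a and H8b. In the reactant `CC1(C)C(=O)[NH:7][CH2:8]1` the carbon C8 is a methylene member of a four-membered ring. On one side it is bonded to N7, on the other to the carbon that bears two methyl groups, and N7 is in turn joined to the carbonyl carbon. The whole change is `CC1(C)C(=O)[NH:7][CH2:8]1>>CC1(C)C(=O)[NH+:7]=[C-:8]1.[H][H]`. C8-H8a breaks. C8-H8b breaks. H8a-H8b forms, and the two hydrogens leave as `[H][H]`. What stays is `CC1(C)C(=O)[NH+:7]=[C-:8]1`, drawn with a negative formal charge on C8 and a positive one on N7. C8-N7 rises to a double bond in the drawing.

Three things have to be known. Where on the path does the transition state lie? How high is it? And how do the three bonds of the small ring stand, relative to one another, at that point?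

A measure comes before any answer: bond orders are Wiberg bond orders in the IAO basis. Energies need a convention too: what follows is electronic energy at B3LYP-D3(BJ)/def2-SVP in the gas phase wherever nothing else is named, with each barrier counted from the minimum at the reactant end of the path.

How many stages are there to follow? The calculation gives a plain reply: the path has a single stage.

Now to a point on the reactant side of the stretch. What needs looking at there is the distance between the two hydrogens, and whether the two bonds from C8 have the same length. The calculation finds that 27% into the stretch of the path in which the bonds change, the electronic energy at B3LYP-D3(BJ)/def2-SVP in the gas phase stands at 89.2 kcal/mol above the minimum at the reactant end of the path; H8a-H8b is 1.08 Å long (bond order 0.22), C8-H8a is 1.17 Å long (0.72), C8-H8b is 1.77 Å long (0.62).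

Where is the top from here? According to the calculation, the transition state lies at 35% of the stretch of the path in which the bonds change. How is that position to be judged by the bonds themselves? Here judged by how far the bond changes have come, the transition state is early. Of one carbon-hydrogen bond and the new bond between the hydrogens something definite is found: C8-H8a and H8a-H8b are about equally far along at the transition state.

How high is the top? The calculation gives a barrier of 90.4 kcal/mol in electronic energy above the minimum at the reactant end of the path at B3LYP-D3(BJ)/def2-SVP in the gas phase. With the same geometry and a second functional it gives a barrier of 94.6 kcal/mol in electronic energy above the minimum at the reactant end of the path at ωB97M-V/def2-TZVP//B3LYP-D3(BJ)/def2-SVP in the gas phase.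

A sceptic also asks where each bond passes the middle of its change. For the bond between the hydrogens, H8a-H8b reaches half of its change at 43% of the stretch of the path in which the bonds change. For the two bonds from carbon, C8-H8a reaches half of its change at 42% of that stretch, and C8-H8b reaches half of its change at 37% of that stretch.

One look remains, on the product side of the top. What counts there is how the hydrogen pair stands toward C8, and what the energy is. The calculation finds that 73% into the stretch of the path in which the bonds change, the electronic energy at B3LYP-D3(BJ)/def2-SVP in the gas phase stands at 81.9 kcal/mol above the minimum at the reactant end of the path; H8a-H8b is 0.77 Å long (bond order 0.84), C8-H8a is 1.74 Å long (0.15), C8-H8b is 2.38 Å long (0.12).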